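A: Start at the reactant end, with every bond still as drawn. The molecule is `N#CC[C:6]1=[CH:3][C@H:7]2CC[C@@H:8]1[C:5]2=[O:2]`: a bicyclic ketone in which the carbonyl carbon C5 bridges the two ring carbons C7 and C8. C7 is joined to the alkene carbon C3, and C8 to the other alkene carbon C6, which also carries the cyanomethyl group.

B: And the products?

A: `N#CC[C:6]1=[CH:8]CC[CH:7]=[CH:3]1` and `[C-:5]#[O+:2]`. Two bonds break, C7-C5 and C8-C5, and the bridge leaves as carbon monoxide, with C5-O2 rising to a triple bond. In the ring that remains, C7-C3 rises to a double bond and C6-C8 rises to a double bond, while C3-C6 drops to a single bond. What was one alkene becomes a conjugated diene in a six-membered ring.

B: The two bridgeheads are not alike as drawn. C8 sits next to the substituted carbon C6, C7 next to the unsubstituted C3. Do the two bonds to C5 let go at once, or one after the other? Where on the path does the transition state lie? And how high is the barrier?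

A: Those are the questions. Two conventions before any number. On terms, by bond order is meant the Wiberg bond order in the IAO basis, by charge the IAO charge. On energies, energies are given in electronic energy at B3LYP-D3(BJ)/def2-SVP in the gas phase, unless something else is named, and a barrier is counted from the minimum at the reactant end of the path.

B: Then take a point near the start of the stretch and look at the two bonds that hold the bridge.

A: In the calculation, at 3% of the stretch of the path in which the bonds change the electronic energy at B3LYP-D3(BJ)/def2-SVP in the gas phase is 9.7 kcal/mol above the minimum at the reactant end of the path, with C7-C5 at 1.67 Å (bond order 0.84), C8-C5 at 1.62 Å (0.86).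

B: Noted. Now I want the same two bonds near the top of the profile, side by side again, lengths and bond orders both.

A: There, at 50% of that stretch the energy is 34.1 kcal/mol, with C7-C5 at 2.13 Å (bond order 0.37), C8-C5 at 2.09 Å (0.40).

B: How close is that point to the saddle itself?

A: By the computed path, the transition state lies at 49% of the stretch of the path in which the bonds change.

B: Then my question about the sequence. Is there a statement for the whole path, and not only for single points?

A: Yes: along the path C7-C5 and C8-C5 change together.

B: Does the profile have any intermediate stop between ketone and diene?

A: On that, the path has a single stage.

B: That leaves the height. What does the loss of the bridge cost from the ketone?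

A: The optimised saddle point stands for a 34.2 kcal/mol barrier in electronic energy above the minimum at the reactant end of the path at B3LYP-D3(BJ)/def2-SVP in the gas phase.

B: And with the second functional on the same geometries?

A: The single-point energies yield a 37.7 kcal/mol barrier in electronic energy above the minimum at the reactant end of the path at ωB97M-V/def2-TZVP//B3LYP-D3(BJ)/def2-SVP in the gas phase.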